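`C[C@@H:6](c1ccoc1)[OH:1].C1CC[C:8](=[O:7])C1>>C[C:6](c1ccoc1)=[O:1].C1CC[CH:8]([OH:7])C1`

`C[C@H:6](c1ncco1)[OH:1].C1CC[C:8](=[O:7])C1>>C[C:6](c1ncco1)=[O:1].C1CC[CH:8]([OH:7])C1`

The two reactions drawn here belong to one class: read from left to right, each is an uncatalysed transfer of two hydrogens from an alcohol to a carbonyl group.

Same in both: the carbonyl partner is cyclopentanone, a five-membered carbon ring with C8 as its carbonyl carbon and O7 as its oxygen. Same again: the other partner is a secondary alcohol, where C6 carries a methyl group, the hydrogen H6, the hydroxyl oxygen O1 with its hydrogen H1, and a five-membered ring group. The bond changes read alike too: H6-C8 forms, H1-O7 forms, H6-C6 breaks and O1-H1 breaks. C6-O1 rises to a double bond and C8-O7 drops to a single bond.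

The one change between the two reactions is that ring group. In the 3-furyl member it is a furan ring: the carbon bonded to C6 has two ring carbons as neighbours, and the ring oxygen is bonded to one of those. In the oxazol-2-yl member it is an oxazole ring: the carbon bonded to C6 stands between the ring nitrogen and the ring oxygen. In each member the group sits directly on C6, an atom that loses a bond.

Products: cyclopentanol in both, plus a methyl ketone with C6 as its carbonyl carbon, O1 as its oxygen, and the member's ring on C6.

The numbers compared are barriers at B3LYP-D3(BJ)/def2-SVP in the gas phase; at 1.0 kcal/mol or less a gap counts as too close to call; both members' barriers are counted from the separated molecules; both kinds of energy rest on the geometries computed at B3LYP-D3(BJ)/def2-SVP, and the harmonic frequencies are computed there too; a free energy here means 298.15 K and an ideal gas at 1 atm for every molecule; at the saddle point the two molecules move as one: of two molecules' translation and rotation only one molecule's is left, and the free energy counts that loss where the electronic energy does not.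

In electronic energy the calculation gives 18.5 kcal/mol for the 3-furyl member and 21.6 kcal/mol for the oxazol-2-yl member; the 3-furyl member's is the lower by 3.1 kcal/mol.

In free energy, the 3-furyl member has a barrier of 27.7 kcal/mol and the oxazol-2-yl member one of 31.4 kcal/mol, a gap of 3.7 kcal/mol with the 3-furyl member as the lower.

The 3-furyl member's barrier moves by +9.2 kcal/mol from electronic energy to free energy, the oxazol-2-yl member's by +9.8 kcal/mol; taken as the oxazol-2-yl member's barrier less the 3-furyl member's, the gap is +3.1 kcal/mol in electronic energy and +3.7 kcal/mol in free energy, a move of 0.6 kcal/mol.

Over 250 counted pairs, made of 226 reactions of this class, by size, the median move is 9.8 kcal/mol for a barrier and 0.5 kcal/mol for a gap, and eight gaps of ten move by 0.9 kcal/mol or less; where the gap is called in electronic energy, in 136 pairs, the order holds in free energy in 110, turns in none and is too close to call in 26; this pair is among those counted.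

If a further pair of this class is in question, the estimate of the gap in free energy is the gap in electronic energy, to within 0.9 kcal/mol in eight cases of ten; a single barrier is another matter: its median move, 9.8 kcal/mol, is at least twice the gap's, 0.5 kcal/mol; the 0.9 kcal/mol comes from the spread of the gaps' moves and holds nothing of the error of the harmonic treatment.

For this pair the gap's move is 0.6 kcal/mol: within the 0.9 kcal/mol of eight in ten; the pair's order holds: the 3-furyl member has the lower barrier in electronic energy and in free energy.

How often such an estimate holds was counted on some computed cases of the class; for further cases it may hold less often.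

With the geometries unchanged, a better level, ωB97M-V/def2-TZVP, gives electronic barriers of 27.8 kcal/mol for the 3-furyl member and 31.6 kcal/mol for the oxazol-2-yl member.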